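`O=[C:9]=[C:4](Cl)Cl.C[C:7]#[CH:6]`

Notes to self on this step. Start with the drawing. C4 carries two chlorines and is double-bonded to C9, and C9 carries the oxygen. On the other partner, C7 carries the methyl group and is triple-bonded to C6, and C6 carries the one hydrogen. The whole thing as drawn: `O=[C:9]=[C:4](Cl)Cl.C[C:7]#[CH:6]>>C[C:7]1=[CH:6][C:9](=O)[C:4]1(Cl)Cl`. C4-C7 forms, and C9-C6 forms in the same step. C4-C9 drops to a single bond. C6-C7, triple in the drawing, is double in the product. The product `CC1=CC(=O)C1(Cl)Cl` holds a four-membered ring with a carbonyl group and a ring double bond.

The step drawn here, read from left to right, is a [2+2] cycloaddition of a ketene with an alkyne to a cyclobutenone.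

What would one guess from structures alone? The forecaster reasoned that the two chlorines would make the ketene a better acceptor. It reasoned that the methyl group on the alkyne should help as well. The forecaster also expected the stiff triple bond to make the alkyne a poorer partner than an alkene. From these points the forecaster inferred a figure for the barrier. On the energy of the whole closure, the forecaster reasoned that a triple bond and a cumulated double bond would be traded for two new carbon-carbon bonds, a carbonyl and a ring double bond. It expected the four-membered ring to cost some energy, but it reasoned that losing the weak second bond of the alkyne and the ketene's cumulated bonds would still leave the closure downhill.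

Now, what does "the barrier" mean here? One saddle point can be quoted as several numbers, so pin the convention down. For these notes, unless something else is named, an energy here is an electronic energy at ωB97M-V/def2-TZVP on geometries from B3LYP-D3(BJ)/def2-SVP in the gas phase, and a barrier is counted from the separated molecules.

The saddle point comes with a 15.4 kcal/mol barrier in electronic energy above the separated molecules at ωB97M-V/def2-TZVP//B3LYP-D3(BJ)/def2-SVP in the gas phase.

The blind forecast of 23.0 kcal/mol for the barrier in electronic energy above the separated molecules at ωB97M-V/def2-TZVP//B3LYP-D3(BJ)/def2-SVP in the gas phase lies 7.6 kcal/mol over the calculated value.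

Other methods give other numbers for that one saddle point. On the geometries optimised at B3LYP-D3(BJ)/def2-SVP, the saddle point's and those of the minima on both sides, the barrier in electronic energy above the separated molecules in the gas phase comes to 9.2 kcal/mol at B3LYP-D3(BJ)/def2-SVP, 6.6 kcal/mol at PBE0-D3(BJ)/def2-SVP, 14.0 kcal/mol at ωB97X-D/6-311+G(d,p), 15.5 kcal/mol at ωB97X-D/def2-TZVP and 15.4 kcal/mol at ωB97M-V/def2-TZVP. Taken singly, going from B3LYP-D3(BJ)/def2-SVP to PBE0-D3(BJ)/def2-SVP//B3LYP-D3(BJ)/def2-SVP, in electronic energy in the gas phase, lowers the barrier, counted from the separated molecules, by 2.6 kcal/mol. In the same way, going from B3LYP-D3(BJ)/def2-SVP to ωB97X-D/6-311+G(d,p)//B3LYP-D3(BJ)/def2-SVP, in electronic energy in the gas phase, raises the barrier, counted from the separated molecules, by 4.9 kcal/mol. Likewise, going from B3LYP-D3(BJ)/def2-SVP to ωB97X-D/def2-TZVP//B3LYP-D3(BJ)/def2-SVP, in electronic energy in the gas phase, raises the barrier, counted from the separated molecules, by 6.3 kcal/mol.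

Last, where the step leads. The step has a -53.3 kcal/mol reaction energy in electronic energy between the minima at the two ends of the path at ωB97M-V/def2-TZVP//B3LYP-D3(BJ)/def2-SVP in the gas phase. It also shows a -53.8 kcal/mol reaction energy in electronic energy between the minima at the two ends of the path at B3LYP-D3(BJ)/def2-SVP in the gas phase. The separated partners give a -56.8 kcal/mol reaction energy in electronic energy between the separate, relaxed molecules of the two sides at ωB97M-V/def2-TZVP//B3LYP-D3(BJ)/def2-SVP in the gas phase.

The blind forecast of -35.0 kcal/mol for the reaction energy in electronic energy between the separate, relaxed molecules of the two sides at ωB97M-V/def2-TZVP//B3LYP-D3(BJ)/def2-SVP in the gas phase lies 21.8 kcal/mol over the calculated value.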